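Which bonds have to be made and broken in `CC[C:4](=[CH2:3])[CH2:7][O:5][C:2](C)=[S:9]>>CC[C:4]([CH2:3][S:9][C:2](C)=[O:5])=[CH2:7]`, what is each molecule, and what sits at the reacting atoms?

The step drawn here, read from left to right, is a [3,3] rearrangement of an O-allylic thiono compound to the S-allylic thiolo compound, drawn as one step.

The bond S9-C3 has to be made and the bond O5-C7 has to be broken. The reactant is an open-chain molecule in which O5 links C7 to C2. C2 carries a methyl group and a double bond to S9. C7 is a methylene carbon bonded to C4, and C4 carries an ethyl group and a double bond to C3, a terminal methylene carbon. The product is an open-chain isomer of the reactant, in which S9 links C3 to C2. C2-O5 rises to a double bond, and S9-C2 drops to a single bond. C4-C3 drops to a single bond, and C7-C4 rises to a double bond, with C7 now the terminal methylene carbon.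

A reaction energy is the difference between the reactant and the product, each at its lowest located minimum; the comparison is of electronic energies in the gas phase; the two levels differ in how the energy is computed, not in the structures: the geometries are those of B3LYP-D3(BJ)/def2-SVP. This step's reaction energy reads -12.7 kcal/mol at B3LYP-D3(BJ)/def2-SVP and -14.4 kcal/mol at B3LYP-D3(BJ)/def2-TZVP, a shift of -1.7 kcal/mol. Among the 367 steps counted for this class, the median shift is -2.3 kcal/mol, with eight of ten between -2.7 kcal/mol and -1.8 kcal/mol; among those counted, this step lies over that span. On a further step of the class, take 2.3 kcal/mol off the value at B3LYP-D3(BJ)/def2-SVP, and the result estimates that step's reaction energy at B3LYP-D3(BJ)/def2-TZVP, give or take 0.5 kcal/mol, as far as that span reaches from the median; the margin is on the shift between the two levels alone, not on how accurate either level is. Worked on this step, -12.7 kcal/mol less 2.3 kcal/mol makes -15.0 kcal/mol, where B3LYP-D3(BJ)/def2-TZVP gives -14.4 kcal/mol; the difference, 0.6 kcal/mol, is outside the margin; the rule aside, 1.7 kcal/mol separates the value at B3LYP-D3(BJ)/def2-SVP from the value at B3LYP-D3(BJ)/def2-TZVP.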